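`C/[CH:2]=[CH:9]/[CH:8]=[CH2:5].CS(=O)(=O)/[CH:7]=[CH:3]/C>>CS(=O)(=O)[C@H:7]1[C@H:2](C)[CH:9]=[CH:8][CH2:5][C@@H:3]1C`

`[CH2:5]=[CH:8][CH:9]=[CH2:2].CS(=O)(=O)/[CH:7]=[CH:3]/C>>CS(=O)(=O)[C@@H:7]1[CH2:2][CH:9]=[CH:8][CH2:5][C@H:3]1C`

Read from left to right, both reactions drawn here are of one class: each is a Diels-Alder reaction.

A single group separates the two: on C2 of the diene, the methyl member carries a methyl group where the hydrogen member carries a hydrogen atom. The diene of the hydrogen member is butadiene, an unbranched chain running C2, C9, C8, C5, with double bonds at C9-C2 and C5-C8. The diene of the methyl member is pentadiene, the same chain with the methyl group on C2. The partner in both reactions is one molecule: a propene whose double bond joins C7, bearing a methylsulfonyl group, to C3, bearing a methyl group. In both reactions two bonds form, C5-C3 and C2-C7, and none breaks. C9-C2, C5-C8 and C3-C7 each drop to a single bond, and C8-C9 rises to a double bond. The changed group sits directly on a reacting atom: C2 is a terminal diene carbon that gains a bond to C7. Each product is a cyclohexene, its six-membered ring made of C2, C9, C8, C5, C3 and C7, with the ring double bond at C8-C9. The methylsulfonyl group stays on C7 and the methyl group on C3; C2 is a ring methylene in the product of the hydrogen member and a methyl-bearing ring carbon in that of the methyl member.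

For either member a barrier is the height above the separated molecules; each structure is the one optimised at B3LYP-D3(BJ)/def2-SVP, whatever the level of its energy; every barrier below is an electronic energy in the gas phase; at 1.0 kcal/mol or less a gap counts as too close to call. At B3LYP-D3(BJ)/def2-SVP the barrier is 8.1 kcal/mol for the methyl member and 9.5 kcal/mol for the hydrogen member; the methyl member's is the lower by 1.4 kcal/mol. The methyl member's barrier stands at 17.6 kcal/mol and the hydrogen member's at 18.0 kcal/mol at ωB97M-V/def2-TZVP; the gap, 0.4 kcal/mol, is too close to call. Set against B3LYP-D3(BJ)/def2-SVP, ωB97M-V/def2-TZVP moves the methyl member's barrier by +9.5 kcal/mol and the hydrogen member's by +8.5 kcal/mol; the gap between the two, counted as the hydrogen member's barrier less the methyl member's, changes from +1.4 kcal/mol to +0.4 kcal/mol, by 1.0 kcal/mol. Over 3,504 counted pairs, made of 3,747 reactions of this class, by size, the median move is 6.8 kcal/mol for a barrier and 0.4 kcal/mol for a gap, and eight gaps of ten move by 0.8 kcal/mol or less; among the 2,050 pairs with a called gap at B3LYP-D3(BJ)/def2-SVP the order is the same at ωB97M-V/def2-TZVP for 1,708, the other way round for 3 and too close to call for 339; this pair is one of those counted. As for a further pair of this class, the estimate of the gap at ωB97M-V/def2-TZVP is the gap at B3LYP-D3(BJ)/def2-SVP, to within 0.8 kcal/mol in eight cases of ten; a barrier by itself moves by 6.8 kcal/mol in the median, at least twice as far as a gap (0.4 kcal/mol); these numbers leave aside how near either level comes to the truth. The gap of this pair moves by 1.0 kcal/mol, which lies beyond the 0.8 kcal/mol that covers eight cases of ten; and the order that is called at B3LYP-D3(BJ)/def2-SVP cannot be called at ωB97M-V/def2-TZVP.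

How often such an estimate holds was counted on some computed cases of the class; for further cases it may hold less often.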